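`Br[c:5]1o[cH:2][cH:8][cH:1]1.CC/[CH:6]=[CH:7]/C=O`

Start with the bonds, as you always do. Two bonds form: C5-C6 is a new bond, and C2-C7 is a new bond. Nothing breaks outright. Inside the furan ring C5-C1 drops to a single bond and C8-C2 drops to a single bond, while C1-C8 rises to a double bond. In the enal C6-C7 drops to a single bond.

Who are the partners? One is the bromofuran `Br[c:5]1o[cH:2][cH:8][cH:1]1`, whose C5 carries the bromine. The second is the enal `CC/[CH:6]=[CH:7]/C=O`, with the ethyl group on C6 and the aldehyde group on C7. What do they make? They make the oxygen-bridged bicycle `CC[C@@H:6]1[C@@:5]2(Br)O[C@H:2]([CH:8]=[CH:1]2)[C@H:7]1C=O`, in which the bromine stands on a bridgehead carbon, C5. At the saddle point the reacting atoms form a ring of six atoms, and its shape is exo, with the enal s-cis. The saddle point and the minima on both sides of it were optimised at B3LYP-D3(BJ)/def2-SVP in the gas phase. Every other level you meet below is a single point on those structures.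

Now the questions for today. How high is the barrier at the level that found the geometries? What does each of the remaining levels make of it? And which way does each shift go, and by how much?

You need a convention before any energy: energies are given in electronic energy at B3LYP-D3(BJ)/def2-SVP in the gas phase, unless something else is named, and a barrier is counted from the separated molecules. For the geometry's own level the calculation finds a 16.8 kcal/mol barrier in electronic energy above the separated molecules at B3LYP-D3(BJ)/def2-SVP in the gas phase. Next in line, you get a 26.5 kcal/mol barrier in electronic energy above the separated molecules at B3LYP/6-31G(d)//B3LYP-D3(BJ)/def2-SVP in the gas phase. Then comes a 20.9 kcal/mol barrier in electronic energy above the separated molecules at B3LYP-D3(BJ)/def2-TZVP//B3LYP-D3(BJ)/def2-SVP in the gas phase. Change the name again and you read a 17.2 kcal/mol barrier in electronic energy above the separated molecules at M06-2X/6-31G(d)//B3LYP-D3(BJ)/def2-SVP in the gas phase. The closing entry of the series is a 17.0 kcal/mol barrier in electronic energy above the separated molecules at PBE0-D3(BJ)/def2-TZVP//B3LYP-D3(BJ)/def2-SVP in the gas phase.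

What about the two sides of the reaction? At the geometry's own level the computed result is a reaction energy in electronic energy between the separate, relaxed molecules of the two sides at B3LYP-D3(BJ)/def2-SVP in the gas phase that comes to -9.3 kcal/mol. Beside it stands a reaction energy in electronic energy between the separate, relaxed molecules of the two sides at B3LYP/6-31G(d)//B3LYP-D3(BJ)/def2-SVP in the gas phase that comes to -1.2 kcal/mol. The third entry is a reaction energy in electronic energy between the separate, relaxed molecules of the two sides at B3LYP-D3(BJ)/def2-TZVP//B3LYP-D3(BJ)/def2-SVP in the gas phase that comes to -4.4 kcal/mol. After that you have a reaction energy in electronic energy between the separate, relaxed molecules of the two sides at M06-2X/6-31G(d)//B3LYP-D3(BJ)/def2-SVP in the gas phase that comes to -16.2 kcal/mol. And the series closes with a reaction energy in electronic energy between the separate, relaxed molecules of the two sides at PBE0-D3(BJ)/def2-TZVP//B3LYP-D3(BJ)/def2-SVP in the gas phase that comes to -14.1 kcal/mol.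

Now the shifts of the barrier, in the same order of levels. Going from B3LYP-D3(BJ)/def2-SVP to B3LYP/6-31G(d)//B3LYP-D3(BJ)/def2-SVP, in electronic energy in the gas phase, raises the barrier, counted from the separated molecules, by 9.7 kcal/mol. Going from B3LYP-D3(BJ)/def2-SVP to B3LYP-D3(BJ)/def2-TZVP//B3LYP-D3(BJ)/def2-SVP, in electronic energy in the gas phase, raises the barrier, counted from the separated molecules, by 4.1 kcal/mol. Going from B3LYP-D3(BJ)/def2-SVP to M06-2X/6-31G(d)//B3LYP-D3(BJ)/def2-SVP, in electronic energy in the gas phase, moves the barrier, counted from the separated molecules, by 0.4 kcal/mol, which counts as about the same. Going from B3LYP-D3(BJ)/def2-SVP to PBE0-D3(BJ)/def2-TZVP//B3LYP-D3(BJ)/def2-SVP, in electronic energy in the gas phase, moves the barrier, counted from the separated molecules, by 0.2 kcal/mol, which counts as about the same.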